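Let me lay the step out: `C[Si](C)(C)O[C@:2]1(C)[CH2:6][CH:3]=[N:4]1>>C[Si](C)(C)O/[C:2](C)=[N:4]/[CH:3]=[CH2:6]`.

One bond has to break: C6-C2. No new pair of atoms gets joined. I check what else the drawing asks for. C3-N4 drops to a single bond. C6-C3 rises to a double bond. N4-C2 rises to a double bond.

Now the left side. It holds a four-membered ring. I walk round it: C2 to C6, C6 to C3, C3 to N4, N4 to C2. C3 and N4 share the double bond of the ring. C6 is a methylene carbon with two hydrogens. C3 carries one hydrogen. C2 carries a methyl group and an oxygen. That oxygen bears the trimethylsilyl group.

Now the right side. The ring is gone. The atoms form an open chain: C6, C3, N4, C2. C6 is a terminal methylene, double-bonded to C3. C3 is single-bonded to N4. N4 is double-bonded to C2. The methyl group and the oxygen stay on C2. C6 keeps two hydrogens and C3 keeps one, so no hydrogen moves. C3 sits between C6 and N4 on both sides. N4 sits between C3 and C2 on both sides.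

As drawn, from left to right, this step is a four-electron ring opening of a 1-azetine.

Along the path the bonds change in one stage.

I fix the conventions. Energies are given in electronic energy at B3LYP-D3(BJ)/def2-SVP in the gas phase, unless something else is named, and a barrier is counted from the minimum at the reactant end of the path. The bond orders are of Wiberg's kind, in the IAO basis.

I start with C6-C2, the bond that breaks. At 5% of the stretch of the path in which the bonds change the electronic energy at B3LYP-D3(BJ)/def2-SVP in the gas phase is 7.0 kcal/mol above the minimum at the reactant end of the path, with C6-C2 at 1.71 Å (bond order 0.88).

Where does the transition state lie? The transition state comes at 50% of the stretch of the path in which the bonds change.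

What does C6-C2 look like there? At 50% of the stretch of the path in which the bonds change the electronic energy at B3LYP-D3(BJ)/def2-SVP in the gas phase is 23.2 kcal/mol above the minimum at the reactant end of the path, with C6-C2 at 2.10 Å (bond order 0.50). Judged by how far the bond change has come at the transition state, 50% (under 40% early, over 60% late), the transition state is central; the per cent of the stretch says where it lies on the way, which is another measure.

How high is the barrier? The calculation gives a barrier of 23.2 kcal/mol in electronic energy above the minimum at the reactant end of the path at B3LYP-D3(BJ)/def2-SVP in the gas phase. Right beside it stands a barrier of 26.7 kcal/mol in electronic energy above the minimum at the reactant end of the path at ωB97M-V/def2-TZVP//B3LYP-D3(BJ)/def2-SVP in the gas phase.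

Where does C6-C2 reach the midpoint of its change? C6-C2 reaches half of its change at 51% of the stretch of the path in which the bonds change.

I look at C6-C2 once more. At 73% of the stretch of the path in which the bonds change the electronic energy at B3LYP-D3(BJ)/def2-SVP in the gas phase is 17.4 kcal/mol above the minimum at the reactant end of the path, with C6-C2 at 2.27 Å (bond order 0.23). The point at 73% of that stretch is not the path's end: its energy stands 35.8 kcal/mol above the minimum at the product end of the path. The step has a reaction energy of -18.4 kcal/mol in electronic energy between the minima at the two ends of the path at B3LYP-D3(BJ)/def2-SVP in the gas phase.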